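`N#CC[C:2](=[CH2:4])[N-:5][N+:9]#[C:7]c1ccccc1`

Which bonds have to be made and broken here: C7-C4, and what else? You read that off the reaction itself: `N#CC[C:2](=[CH2:4])[N-:5][N+:9]#[C:7]c1ccccc1>>N#CC[C:2]1=[N:5][N:9]=[C:7](c2ccccc2)[CH2:4]1`. The step drawn here, read from left to right, is a 1,5-electrocyclisation of an N-vinyl nitrile imine.

What do you have on the left? An open chain, neutral overall, with a formal negative charge on N5 and a formal positive charge on N9. N9 is triple-bonded to C7, and C7 carries a phenyl group. N5 is singly bonded to C2, and C2 is double-bonded to C4, a terminal methylene end. C2 also carries a methylene group that bears the cyano group.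

And on the right? A neutral molecule with no formal charges and a five-membered ring made of C2, N5, N9, C7 and C4. What is new? C7-C4 forms, a single bond that joins the phenyl-bearing carbon to the methylene end, and C4 is now a ring methylene with C2 and C7 as its neighbours. What is gone? One bond forms and none breaks outright. C2-C4 drops to a single bond, N5-C2 rises to a double bond, and C7-N9, triple on the left, is double on the right.

The energies are electronic, in the gas phase; each reaction energy is taken between the reactant and the product, each at its lowest located minimum; both levels are run on one set of geometries, from B3LYP-D3(BJ)/def2-SVP. From M06-2X/def2-TZVP to ωB97M-V/def2-TZVP this step's reaction energy goes from -42.2 kcal/mol to -48.6 kcal/mol; that is a shift of -6.4 kcal/mol. Among the 133 steps counted for this class, the shift has its median at -5.8 kcal/mol; -6.5 kcal/mol to -5.1 kcal/mol holds eight of ten; this step, one of those counted, lies inside that span. For a further step in this class, its reaction energy at M06-2X/def2-TZVP less 5.8 kcal/mol stands for the one at ωB97M-V/def2-TZVP, allowing 0.7 kcal/mol, that span's farthest reach from its median; such a margin covers the move from one level to the other and says nothing of the error left at the second. This step by the rule: -42.2 kcal/mol less 5.8 kcal/mol comes to -48.0 kcal/mol; at ωB97M-V/def2-TZVP the calculation gives -48.6 kcal/mol, 0.6 kcal/mol away, inside the margin.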